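In `C[Se@:6](=[O:5])[C:9]1(c2cccnc2)CC[CH2:1]1>>C[Se:6][OH:5].c1cncc([C:9]2=[CH:1]CC2)c1` the bonds to be made and broken are H1-O5, which forms, and H1-C1 and C9-Se6, which break. As drawn, from left to right, this step is a selenoxide syn elimination. The reactant `C[Se@:6](=[O:5])[C:9]1(c2cccnc2)CC[CH2:1]1` is built on a four-membered carbon ring. Ring carbon C9 carries no hydrogen: its two groups outside the ring are the selenium Se6 and a pyridine ring, joined through a carbon that has one ring carbon between it and the nitrogen. Se6 is a stereocentre as drawn, with three groups on it: the methyl group, the doubly bonded oxygen O5 and C9. C1 is a ring neighbour of C9, a methylene carbon, and H1 is one of its two hydrogens. At the saddle point the reacting atoms C1, H1, O5, Se6 and C9 form a ring of five atoms. One molecule gives two. In the selenium product `C[Se:6][OH:5]`, Se6-O5 drops to a single bond, O5 bears the former H1, and Se6 has two neighbours, the methyl carbon and O5. In the ring product `[CH:1]1=[C:9](c2cccnc2)CC1`, C1-C9 rises to a double bond, C1 bears one hydrogen, and C9 has lost its selenium. Both barriers count from the reactant at its lowest located minimum, at B3LYP-D3(BJ)/def2-SVP, with geometries and harmonic frequencies of that level, as an ideal gas at 298.15 K and 1 atm; in this class one molecule passes through the saddle point. Three terms lead from the electronic barrier to the free energy of activation: zero-point energy, thermal enthalpy, and minus the temperature times the entropy, each as a change. This step shows 17.2 kcal/mol as electronic barrier and 13.3 kcal/mol in free energy, hence a correction of -3.9 kcal/mol. A lone molecule gives up neither its translation nor much of its rotation on the way up, so the entropy term stays small: -0.1 kcal/mol. The class is counted over 158 steps: their median correction is -3.6 kcal/mol, and four in five of them fall between -4.4 kcal/mol and -2.9 kcal/mol; the step told here lies inside that range. On a further step of the class take 3.6 kcal/mol off the electronic barrier and keep a margin of 0.8 kcal/mol: that held in at least four of five counted steps. Tried on this step: 17.2 kcal/mol with 3.6 kcal/mol taken off comes to 13.6 kcal/mol; the calculation gives 13.3 kcal/mol: 0.3 kcal/mol off, inside the margin. On the same geometries the more reliable ωB97M-V/def2-TZVP gives this step an electronic barrier of 27.0 kcal/mol.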